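Which bonds change in this step, and how far does its barrier depend on the kind of calculation used?

Start with the groups around the reacting atoms in the step as drawn: `Fc1c(F)c(F)c([C:1](/[CH:2]=[CH:6]\[CH3:5])=[O:4])c(F)c1F>>Fc1c(F)c(F)c(/[C:1](=[CH:2]/[CH:6]=[CH2:5])[OH:4])c(F)c1F`. The step drawn here, read from left to right, is a [1,5] sigmatropic shift of hydrogen from a methyl group, cis to the carbonyl group, to the oxygen of an enone or enal, giving a dienol.

The reactant is a ketone. Its carbonyl carbon C1 carries O4 by a double bond and bears two further groups: a benzene ring with five fluorine atoms, and a propenyl chain. In that chain, C2 sits directly on C1 and is joined to C6 by a double bond. Each of these two carbons bears one hydrogen. C6 carries the methyl carbon C5, which has three hydrogens, and one of them, H5, is the atom that moves. It starts on C5 and ends on O4, the two ends of the chain C5, C6, C2, C1, O4.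

The H5-C5 bond breaks and the H5-O4 bond forms. Along the chain between them, C5-C6 rises to a double bond, C6-C2 drops to a single bond, C2-C1 rises to a double bond, and C1-O4 drops to a single bond.

What is new in the product is a hydroxyl group on C1, made of O4 and H5, and a terminal methylene end at C5, which now bears two hydrogens.

Barriers from the reactant at its lowest located minimum, in electronic energy, in the gas phase, on geometries optimised at B3LYP-D3(BJ)/def2-SVP. This step's barrier is 29.9 kcal/mol at M06-2X/def2-TZVP and 30.9 kcal/mol at ωB97M-V/def2-TZVP: it moves by +1.0 kcal/mol. The median move among 225 steps of its class computed alike is +0.5 kcal/mol; the middle eight tenths reach from +0.2 kcal/mol to +0.8 kcal/mol: this step lies over the upper end of that span. The class's median added to the barrier at M06-2X/def2-TZVP estimates the barrier at ωB97M-V/def2-TZVP for a next step computed alike, 0.3 kcal/mol being the allowance: in the class itself that held for eight of ten or more of the steps. Before anything is added, this step's two barriers stand 1.0 kcal/mol apart; counting the median in, the sum is 30.4 kcal/mol, the distance 0.5 kcal/mol: outside the allowance. The 225 steps counted include this step.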